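`O=c1o[cH:2][c:6](-c2ccccc2)[cH:7][cH:1]1.FC(F)(F)[C:9]#[CH:3]>>O=C1O[C@@H:2]2[C:6](c3ccccc3)=[CH:7][C@H:1]1[C:9](C(F)(F)F)=[CH:3]2`

`O=c1o[cH:2][c:6](-c2ccccc2)[cH:7][cH:1]1.OC[C:9]#[CH:3]>>O=C1O[C@@H:2]2[C:6](c3ccccc3)=[CH:7][C@H:1]1[C:9](CO)=[CH:3]2`

As drawn, from left to right, either reaction is a Diels-Alder reaction of a 2-pyrone with an alkyne.

In both reactions the diene partner is the same molecule, a pyrone carrying a phenyl group, and the alkyne partner has a hydrogen at one end. The pyrone is a six-membered ring of five carbons and one oxygen, with a carbonyl group in the ring beside that oxygen. Its four remaining ring carbons make up the diene: C2 stands next to the ring oxygen, C1 next to the carbonyl carbon, and C6 and C7 lie between them, with the phenyl group on C6. The alkyne contributes C9 and C3, joined by a triple bond, and C3 bears the hydrogen. Two bonds form, C1-C9 and C2-C3, and no bond breaks. Within the pyrone, C1-C7 drops to a single bond, C6-C2 drops to a single bond, and C7-C6 rises to a double bond. C9-C3 is a double bond in the product. The one group that is changed stands on C9, an atom that gains a bond: the trifluoromethyl member has a trifluoromethyl group there, and the hydroxymethyl member has a hydroxymethyl group. Each product is a bridged bicyclic lactone with C1 and C2 as bridgeheads. Three bridges link them: the ester bridge through the carbonyl carbon and the ring oxygen, the C7-C6 bridge bearing the phenyl group, and the C9-C3 bridge bearing the varied group.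

No structure is optimised anew for the other kind of energy: geometries and harmonic frequencies are those of B3LYP-D3(BJ)/def2-SVP; no lower barrier is named where the two lie within 1.0 kcal/mol; all barriers here come from one level, B3LYP-D3(BJ)/def2-SVP, in the gas phase; the two barriers have one kind of zero: the separated molecules; 298.15 K and 1 atm, ideal gas, are the conditions of the free energies; the free energy, unlike the electronic energy, counts that two separate molecules give up free motion to reach one saddle point.

In electronic energy the barrier is 14.9 kcal/mol for the trifluoromethyl member and 15.3 kcal/mol for the hydroxymethyl member: 0.4 kcal/mol apart, and so too close to call.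

In free energy, the trifluoromethyl member has a barrier of 27.8 kcal/mol and the hydroxymethyl member one of 28.9 kcal/mol: the trifluoromethyl member has the lower one, by 1.1 kcal/mol.

Going from electronic energy to free energy, the barrier of the trifluoromethyl member moves by +12.9 kcal/mol, that of the hydroxymethyl member by +13.6 kcal/mol; with its sign, as the hydroxymethyl member's barrier less the trifluoromethyl member's, the gap reads +0.4 kcal/mol and then +1.1 kcal/mol: a move of 0.7 kcal/mol.

Taking the counted pairs of the class together, 533 pairs of 315 reactions, by size, the median move is 13.3 kcal/mol for a barrier and 0.6 kcal/mol for a gap, and eight gaps of ten move by 1.9 kcal/mol or less; among the 344 pairs with a called gap in electronic energy the order is the same in free energy for 265, the other way round for 4 and too close to call for 75; the count holds this pair too.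

Turning to a further pair of the class, carry the gap over from electronic energy to free energy unchanged and allow 1.9 kcal/mol, which covers eight cases of ten; the barriers themselves move at least twice as far: 13.3 kcal/mol in the median against 0.6 kcal/mol; what is counted is how the change of the kind of energy carries through a pair, not the error of the harmonic treatment.

Worked on this pair: a move of 0.7 kcal/mol, within the 1.9 kcal/mol that eight of ten keep; in electronic energy the two are too close to call; in free energy the trifluoromethyl member has the lower barrier.

How often such an estimate holds was counted on some computed cases of the class; for further cases it may hold less often.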